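Student: When these two molecules react, which atoms join up, and how high is the barrier?

Tutor: Start with the groups around the reacting atoms in `[CH:2]#[N+:4][NH-:9].COC[C:6](C(=O)OC)=[CH2:1]>>COC[C@:6]1(C(=O)OC)[CH:2]=[N:4][NH:9][CH2:1]1`. One partner, `[CH:2]#[N+:4][NH-:9]`, is a chain of three heavy atoms that carries hydrogen alone: C2 has one hydrogen, N9 has one hydrogen, and N4 in the middle has none. N4 bears a formal plus charge and N9 a formal minus charge, and C2-N4 is drawn as a triple bond. The other partner, `COC[C:6](C(=O)OC)=[CH2:1]`, carries all the remaining groups. Its double bond runs from C1, a bare methylene end, to C6, and C6 bears both the ester group and the methoxymethyl group.

Now pair the ends. The chain has two ends, C2 and N9, and the double bond has two ends, C1 and C6. Joining end to end closes a ring, and the reaction as drawn pairs C2 with C6 and N9 with C1. Both new bonds belong to the same step. The product, `COC[C@:6]1(C(=O)OC)[CH:2]=[N:4][NH:9][CH2:1]1`, is a ring of five atoms, and you can walk round it: C6, C2, N4, N9, C1 and back to C6. Its one double bond inside the ring is C2-N4, N9 keeps its hydrogen, and C1 now links N9 to C6. C6 ends up bonded to four carbons: C1, C2, the ester carbon and the methylene carbon of the methoxymethyl group. The formal charges of the chain are gone from the product as drawn. Between the two sides stands a saddle point at which the ester carbonyl group is s-trans to the reacting double bond beside it, and there the reacting atoms form a ring of five atoms.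

That settles the first half of your question, and the second half needs the calculation. No structure was relaxed in a solvent: each number there rests on single points at the gas-phase geometries and is set against the gas phase; energies are electronic, at B3LYP-D3(BJ)/def2-SVP, the barrier counted from the complex of the two partners; 0.5 kcal/mol or less counts as about the same. The calculation finds a barrier of 8.8 kcal/mol in the gas phase. The conductor-like model lowers the barrier by 0.7 kcal/mol in acetonitrile and lowers it by 0.4 kcal/mol in toluene: the second counts as about the same as in the gas phase. SMD lowers the barrier by 0.7 kcal/mol in acetonitrile and lowers it by 0.6 kcal/mol in toluene. The conductor-like model and SMD lie within 0.5 kcal/mol of each other in the barrier, for each solvent. The charges are IAO charges. The labelled atoms are C2, N4 and N9 of the three-atom chain with C1 and C6 of the double bond: C2-C6 and N9-C1 are the new bonds, C2-N4 drops to a double bond and C6-C1 drops to a single bond. Signs aside, the labelled atoms bear 0.22 e less charge at the transition state than at the reactant end of the path. In every 100 steps computed alike whose labelled atoms bear over 0.10 e less charge, signs aside, at the transition state, acetonitrile in the conductor-like model lowers the barrier in 31, raises it in 33 and leaves it about the same in 36: this step belongs to the 31 with the lower barrier; in SMD acetonitrile lowers this step's barrier.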